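Read the drawn reaction for what stands on the reacting atoms: `c1cc(OCCOc2ccccc2)c2c(c1)[C@H](CC2)NC[C:5]#[CH:7].C1CCCCC1[N:2]=[N+:4]=[N-:3]>>C1[C@H](NC[c:5]2[cH:7][n:2]([n:4][n:3]2)C2CCCCC2)c2c(C1)c(OCCOc1ccccc1)ccc2`. In the substrate, C7 carries one hydrogen, and C5 carries a methylene group that links it to the amine nitrogen. In the cyclohexyl azide, N2 carries the cyclohexyl ring, N4 stands in the middle of the chain, and N3 carries no group at all.

The reaction is a cycloaddition of an azide to a terminal alkyne that gives the 1,4-triazole. Two bonds form, C7-N2 and C5-N3, and in the product the atoms C5, C7, N2, N4 and N3 make up one ring. The hydrogen on C7 stays on C7, and the methylene group stays on C5. The neural network potential OrbMol v2 produced the energies and geometries. The potential was built to copy ωB97M-V/def2-TZVPD. A small network trained on like steps at the potential's target DFT level corrected both geometries and energies.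

Do the two new bonds have equal length at the transition state, or is one of them shorter? C7-N2 at the transition state, 2.11 Å, is shorter than C5-N3, 2.17 Å. Next to those distances stand C7-N2 at 1.35 Å at the path's end and C5-N3 at 1.36 Å at the product end.

The substrate is drawn with a triple bond C7-C5, and the azide with double bonds N2-N4 and N4-N3. How much bonding do the new contacts carry at the transition state, and what remains of those multiple bonds? Wiberg bond orders and charges are those of GFN2-xTB. The two new bonds show a bond order of 0.26 for C7-N2 at the saddle and a bond order of 0.25 for C5-N3. For the triple bond of the substrate the calculation finds a bond order of 2.59 for C7-C5. The azide chain has a bond order of 1.47 for N2-N4 and a bond order of 2.08 for N4-N3.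

What remains is the energy: how high does the barrier lie, and where does the step end? Throughout, the zero is the separate molecules, with gas-phase electronic energy. The step faces a 20.6 kcal/mol barrier. As for where the step finishes, the computation yields an energy of reaction of -75.1 kcal/mol between the separate, relaxed molecules of the two sides. A single starting conformer lies behind the barrier.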